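`CC(C)[C:7]([C:3](C)=[O:5])=[C:4]=[O:6].FC(F)(F)[CH:10]=[O:2]>>CC(C)[C:7]1=[C:3](C)[O:5][C@@H:10](C(F)(F)F)[O:2][C:4]1=[O:6]`

`C[C:3](=[O:5])[C:7](CC#N)=[C:4]=[O:6].FC(F)(F)[CH:10]=[O:2]>>C[C:3]1=[C:7](CC#N)[C:4](=[O:6])[O:2][C@@H:10](C(F)(F)F)[O:5]1`

The two reactions shown share their class: either one, taken from left to right as drawn, is a [4+2] cycloaddition of an alpha-oxoketene with a carbonyl compound to a 1,3-dioxin-4-one.

The single change between the two structures is the group on C7: an isopropyl group in the isopropyl member, joined through its central carbon, and a cyanomethyl group in the cyanomethyl member, joined through a methylene carbon that carries the cyano group. The left-hand side of each reaction holds two molecules. One is the alpha-oxoketene, in which C7 is bonded to the acetyl carbon C3, bearing a methyl group and the oxygen O5, and to the ketene carbon C4, bearing the oxygen O6. The other is the aldehyde, whose carbon C10 bears the trifluoromethyl group and the oxygen O2. The right-hand side holds one molecule with a six-membered ring. Its ring atoms run C7, C3, O5, C10, O2, C4. Two bonds are new there: O5-C10 and C4-O2. No link between two atoms is gone, but O5-C3 drops to a single bond, C7-C4 drops to a single bond and C10-O2 drops to a single bond, while C3-C7 rises to a double bond. On both sides, then, the varied group stands directly on an atom whose bonds change.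

In the solvent model no structure is relaxed again: reactants and products stand as optimised in the gas phase; neither the kind of energy nor the level changes: each number is an electronic reaction energy at B3LYP-D3(BJ)/def2-SVP; for both members the reaction energy is taken between the separate, relaxed molecules of the two sides, right-hand side less left-hand side; which member has the lower, that is the more negative, reaction energy is said only for differences above 1.0 kcal/mol.

For the reaction energy in the gas phase the calculation returns -35.4 kcal/mol for the isopropyl member and -37.5 kcal/mol for the cyanomethyl member, so that the cyanomethyl member lies 2.1 kcal/mol lower.

In a conductor-like polarizable continuum model of toluene the isopropyl member shows a reaction energy of -34.4 kcal/mol, the cyanomethyl member one of -36.6 kcal/mol, so that the cyanomethyl member lies 2.2 kcal/mol lower.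

Subtracting the isopropyl member's reaction energy from the cyanomethyl member's gives the energy of a formal exchange: the cyanomethyl member's reaction forwards, the isopropyl member's backwards.

Between the gas phase and the conductor-like model of toluene the shifts in reaction energy are +1.0 kcal/mol for the isopropyl member, +0.9 kcal/mol for the cyanomethyl member; the difference between the two changes by 0.1 kcal/mol, from -2.1 kcal/mol to -2.2 kcal/mol.

For 824 pairs from 468 reactions of the class, one reaction energy shifts by 0.9 kcal/mol and a pair's difference by 0.3 kcal/mol (median sizes); in eight pairs out of ten the difference changes by 0.6 kcal/mol at most; for the 551 pairs that can be ranked in the gas phase, the ranking in the conductor-like model of toluene is the same in 524, reversed in none and too close to call in 27; that count includes this pair.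

If the pair is a new one of this class, take the difference in the conductor-like model of toluene to be its value in the gas phase: within 0.6 kcal/mol of that value eight times out of ten; the lower member stays the lower in 524 of 551 pairs that can be ranked; the 0.3 kcal/mol of a difference compares with 0.9 kcal/mol for a reaction energy on its own: at least double; the accuracy of the continuum model is not what these counts test.

The rule, applied to this pair, misses by 0.1 kcal/mol, within the 0.6 kcal/mol allowed; and the cyanomethyl member keeps the lower reaction energy from the gas phase to the conductor-like model of toluene.

How often such an estimate holds was counted on some computed cases of the class; for further cases it may hold less often.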